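In `CC(C)(C)[C:6]#[N+:2][CH-:3]/[CH:5]=[N:1]/C>>CC(C)(C)[c:6]1[n:1](C)[cH:5][cH:3][n:2]1` the bond to be made is C6-N1, and each link of the open chain survives into the product. The step drawn here, read from left to right, is a ring closure of a C-imidoyl nitrile ylide to an imidazole. The reactant is an open chain with two formal charges on neighbouring atoms as drawn: N2 bears the positive charge and C3 the negative charge. C6 stands at one end of the chain, bonded to a tert-butyl group and joined to N2 by a triple bond. N1 stands at the other end, bearing a methyl group and joined to C5 by a double bond. C3 and C5 each bear one hydrogen; C3 is bonded to N2, C5 to N1, and C3-C5 is a single bond as drawn. The new C6-N1 bond closes a ring of five atoms: N1, C5, C3, N2 and C6. C3-C5 rises to a double bond, C5-N1 drops to a single bond, and C6-N2 goes from a triple to a double bond. The product is neutral as drawn, with C6 flanked by N1 and N2. The zero of every barrier is the reactant at its lowest located minimum; the structures are the gas-phase ones throughout, and a solvent model is laid on them in single-point calculations; all barriers rest on electronic energies from B3LYP-D3(BJ)/def2-SVP. In the gas phase this step's barrier is 2.3 kcal/mol; in a conductor-like polarizable continuum model of toluene it is 2.8 kcal/mol: a change of +0.5 kcal/mol. In the class as counted, 64 steps, eight of ten shifts lie from +0.2 kcal/mol to +0.8 kcal/mol, around a median of +0.5 kcal/mol; this step, itself counted, lies within that span. As for a further step of this class, the barrier in the gas phase plus 0.5 kcal/mol serves as the estimate of the one in the conductor-like model of toluene; that estimate has a margin of 0.3 kcal/mol (so far does the span reach from its median); no error of a continuum model is in that margin, only the spread of the shift; with 0.3 kcal/mol of margin on 0.5 kcal/mol, eight cases of ten share the sign of the shift, while its size runs from +0.2 kcal/mol to +0.8 kcal/mol. For the step at hand, 2.3 kcal/mol plus 0.5 kcal/mol gives 2.8 kcal/mol, the very value computed in the conductor-like model of toluene, to the tenth; had nothing been added, 0.5 kcal/mol would lie between the two.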